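`Fc1ccccc1[C:1]#[N+:9][S-:3].c1cc([C:2]#[CH:8])co1`

Question: for the molecules drawn below, which bonds are new, which are gone, and what margin belongs on a further step of the same class?

An ortho-fluorophenyl group sits on C1 of `Fc1ccccc1[C:1]#[N+:9][S-:3]`, and C1 is triply bonded to N9, which carries a formal positive charge and is bonded to S3, which carries a formal negative charge and bears no further substituent. In `c1cc([C:2]#[CH:8])co1` a furyl group, joined through the ring carbon beta to the oxygen, sits on C2, and C2 is triply bonded to C8, which bears one hydrogen. The product side is a single molecule, `Fc1ccccc1-[c:1]1[n:9][s:3][c:2](-c2ccoc2)[cH:8]1`, an isothiazole whose ring has five members.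

As drawn, from left to right, this step is a 1,3-dipolar cycloaddition of a nitrile sulfide to an alkyne.

Two bonds are new on the product side. C1-C8 forms between the aryl-bearing carbon of the dipole and the hydrogen-bearing end of the alkyne. S3-C2 forms between the sulfur and the furyl-bearing carbon of the alkyne. Of the two ways in which the alkyne ends can pair with the dipole ends, the drawing shows the one with the furyl-bearing end on sulfur. C1-N9 is a triple bond on the reactant side and a ring bond on the product side, and the same goes for C8-C2. The formal charges on N9 and S3 are gone on the product side. In the ring, the aryl group on C1 and the furyl group on C2 stand on the two carbons flanking C8.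

Both levels are run on one set of geometries, from B3LYP-D3(BJ)/def2-SVP; by reaction energy is meant the difference between the separate, relaxed molecules of the two sides; all energies are electronic energies in the gas phase.

This step's reaction energy is -81.5 kcal/mol at B3LYP-D3(BJ)/def2-SVP and -87.3 kcal/mol at ωB97M-V/def2-TZVP; the shift is -5.8 kcal/mol.

In this class, with 396 steps counted, the shift has a median of -6.5 kcal/mol, eight of ten from -8.3 kcal/mol to -4.7 kcal/mol; this step, one of those counted, lies inside that span.

Given a further step of the class, the class's rule gives that step's reaction energy at ωB97M-V/def2-TZVP as the one at B3LYP-D3(BJ)/def2-SVP less 6.5 kcal/mol, allowing 1.8 kcal/mol, as far as that span reaches from the median; what the margin covers is the shift's spread among the counted steps, not the error of either level.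

On this step: -81.5 kcal/mol less 6.5 kcal/mol gives -88.0 kcal/mol; the value computed at ωB97M-V/def2-TZVP is -87.3 kcal/mol, 0.7 kcal/mol away, inside the margin.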